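Two bonds break and none forms in `COC(=O)c1ccc(-[n:9]2[n:3][c:4](C)[o:1][c:8]2=O)cc1>>COC(=O)c1ccc([N-:9][N+:3]#[C:4]C)cc1.O=[C:8]=[O:1]`: C4-O1 and N9-C8. The reactant is a neutral molecule built on a five-membered ring, and that ring holds two nitrogens side by side, two carbons and one oxygen. Going round it: N9, N3, C4, O1, C8, and back to N9. N3 carries a double bond to C4, and the link between N3 and N9 is drawn single. C8 is a carbonyl carbon, with an oxygen outside the ring on a double bond, and it sits between O1 and N9. Now the groups, worth writing down for later. C4 bears a methyl group. N9 bears a benzene ring, and the para position of that ring, opposite N9, carries a methyl ester group. Losing both bonds opens the ring and splits the molecule into two pieces. One piece is carbon dioxide: C8 keeps its carbonyl oxygen, and C8-O1 rises to a double bond. The other is an open chain, in which C4-N3 is drawn as a triple bond, N3 bears a formal positive charge and N9 bears a formal negative charge.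

As drawn, this reaction is a loss of carbon dioxide from a 1,3,4-oxadiazol-2(3H)-one to a nitrile imine; a card (the numbers of one class's reactions, counted together) of that class is counted over 33 such reactions that we have computed ourselves; these reactions all start from a 1,3,4-oxadiazol-2(3H)-one with a methyl, phenyl or pentafluorophenyl group at position 5 and a carbon-bound group on the nitrogen at position 3. At ωB97M-V/def2-TZVP//B3LYP-D3(BJ)/def2-SVP in the gas phase, all energies are electronic; a barrier counts from the minimum at the reactant end of the path. On the card the middle eight tenths of the barriers run from 57.3 kcal/mol to 60.1 kcal/mol, around a median of 59.2 kcal/mol. The card checks itself: one member is left out and estimated by the median of the rest, and so each in turn; the mean miss is 0.9 kcal/mol, and 88% of the members are met within two kcal/mol. The card's estimate for this reaction, made without it, comes to 59.1 kcal/mol. The calculation on this reaction itself puts the barrier at 59.2 kcal/mol. This reaction's barrier falls inside the span of eight of ten of the card's barriers. The estimate stands 0.1 kcal/mol too low, which is smaller than the 0.9 kcal/mol that the card errs by on the mean. At the saddle point, C4-O1 spans 2.27 Å to 2.46 Å over the card's middle eight tenths, is estimated at 2.30 Å and calculated at 2.27 Å; N9-C8 spans 1.66 Å to 1.78 Å over the card's middle eight tenths, is estimated at 1.76 Å and calculated at 1.78 Å.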